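Notes to self on a pair of vinyl shifts. What the drawings show: in `C=[CH:5][C:7](=O)/[C:4](O)=[C:2](\C)O` the vinyl carbon C5 is bonded to the carbonyl carbon C7, C7 is bonded to C4, and C4 carries a hydroxyl group and a double bond to C2. C2 carries a hydroxyl group and a methyl group. In the product `C=[CH:5][C@@:2](C)(O)[C:4](O)=[C:7]=O` C5 sits on C2, and C7 is a ketene carbon attached to C4. Between the two drawings C2-C5 forms and C7-C5 breaks, and the four atoms C2, C4, C7 and C5 make up the ring of reacting atoms at the saddle point. The second member, `C=[CH:5][C:7](=O)/[C:4](O)=[C:2](\N)O`, has an amino group where the methyl group stood, and nothing else is changed. The varied group sits directly on C2, an atom that receives a new bond.

A forecast made from the structures alone went like this. The forecaster reasoned that the migrating vinyl group would take the electrons of the breaking bond with it, so that C2 should take on positive character. It reasoned that an amino group should spread that charge over nitrogen, whereas a methyl group would give only weak support. The forecaster thought that the amino reactant would have extra conjugation to give up as C2 turns tetrahedral, but it expected this to blunt the advantage without reversing it. It also expected the carbon bearing both hydroxyl and amino groups to help the product side.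

Conventions before any energy: what follows is electronic energy at B3LYP-D3/TZVP in the gas phase wherever nothing else is named, with each barrier counted from the reactant as the data set optimised it on its own. The energies are the RGD1 data set's own, at B3LYP-D3/TZVP; the set assigned each saddle point to its reaction with a trained classifier and reports no path followed from any of them at a DFT level; bond orders and charges are ours, at B3LYP-D3(BJ)/def2-SVP on the data set's geometries.

On the two barriers: the blind forecast that the amino member would have the lower barrier does not hold: the barrier in electronic energy at B3LYP-D3/TZVP in the gas phase (above the reactant as the data set optimised it on its own) for the methyl member, 67.4 kcal/mol, is lower than that for the amino member, 72.7 kcal/mol. From one member to the other the calculation gives this much: the barrier in electronic energy at B3LYP-D3/TZVP in the gas phase (above the reactant as the data set optimised it on its own) of the amino member lies 5.3 kcal/mol above that of the methyl member. On the size of the gap: the blind forecast of 4.0 kcal/mol for the gap by which the amino member would lie below the other, both barriers taken in electronic energy at B3LYP-D3/TZVP in the gas phase (above the reactant as the data set optimised it on its own), came out 9.3 kcal/mol too large.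

Next, the product side of each step, where the calculation finds that the reaction energy in electronic energy at B3LYP-D3/TZVP in the gas phase (between the molecules of the two sides, each as the data set optimised it on its own) for the amino member, 28.5 kcal/mol, is higher than that for the methyl member, 19.4 kcal/mol.

Now the two saddle points, side by side. A note on the measure: the bond orders are of Wiberg's kind, in the IAO basis, at B3LYP-D3(BJ)/def2-SVP on the data set's geometries. On where each saddle point stands, the transition state is central in both members. The group sits on C2, and the bond to ask about at once is C2-C5. The calculation finds that the two members are about the same in the mean share of their change in bond order that the two forming and breaking bonds have made and the share of its change in bond order that C2-C5 has made, all at the transition state. That leaves C7-C5, the bond at the other side of the ring, where the share of its change in bond order that C7-C5 has made at the transition state of the methyl member, 35%, is smaller than that at the transition state of the amino member, 45%. Within the methyl member alone, at the transition state of the methyl member, C2-C5 is further along than C7-C5. On how evenly the bonds change, the synchronicity at the transition state of the amino member, 0.98, is larger than that at the transition state of the methyl member, 0.82.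

How does the share of C7-C5 go with the barrier in this pair?

In this pair the lower barrier in electronic energy at B3LYP-D3/TZVP in the gas phase goes with the smaller share of its change in bond order that C7-C5 has made at the transition state.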